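The forecaster in this case saw the drawn structures, the bonds that change, the level and the medium, and no number of the calculation. Every energy, length and charge stayed hidden. The step in question is `O[CH:5]=[O:8].C=[C:1](C)[NH:4]N>>C=[C:1](C)[O:8][CH:5](O)[NH:4]N`. Partner A is `[O:8]=[CH:5]O`, which bears C5 and O8, and partner B is `C=[C:1](C)[NH:4]N`, which bears C1 and N4. In partner B, N4 is bonded to C1 and carries a terminal amino group, and C1 also bears a methyl group and a methylene end through its double bond. In partner A, C5 bears a hydroxyl group and is doubly bonded to O8. In the drawn product, N4 sits on C5 and O8 sits on C1. N4-C5 and C1-O8 form, N4-C1 breaks, and C5-O8 drops to a single bond. The reacting atoms C1, N4, C5 and O8 form a ring of four atoms at the transition state.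

From these structures the forecaster reasoned that the step was a single exchange among four centres. The forecaster argued that such exchanges were poorly allowed by orbital symmetry. The ring would also force the changing bonds into an awkward arrangement. A barrier in the range of thermal shifts across a pi system should come of this. The forecaster judged the overall exchange of bonds to be roughly thermoneutral to mildly endothermic. A central transition state should go with that balance. The forecaster reasoned that the attack of N4 on C5 would lead the motion. N4-C1 should be stretched at the transition state, and N4-C5 should come out slightly shorter than N4-C1.

The energy of the step is the natural place to begin. Energies are given in electronic energy at ωB97M-V/def2-TZVP//B3LYP-D3(BJ)/def2-SVP in the gas phase, unless something else is named, and a barrier is counted from the complex of the two partners. The cost of deforming each partner and the attraction between them can be set side by side. The 37.6 kcal/mol of electronic energy to distort partner A, the 56.0 kcal/mol of electronic energy to distort partner B and the electronic interaction energy of -36.3 kcal/mol between them add up to the barrier of 57.3 kcal/mol in electronic energy above the separated molecules at B3LYP-D3(BJ)/def2-SVP in the gas phase. For the step as a whole, the calculation arrives at a barrier in electronic energy above the complex of the two partners at ωB97M-V/def2-TZVP//B3LYP-D3(BJ)/def2-SVP in the gas phase that comes to 58.7 kcal/mol. The blind forecast of 42.0 kcal/mol for the barrier in electronic energy above the complex of the two partners at ωB97M-V/def2-TZVP//B3LYP-D3(BJ)/def2-SVP in the gas phase was 16.7 kcal/mol too low. The energy balance between the two ends of the step is a reaction energy in electronic energy between the minima at the two ends of the path at ωB97M-V/def2-TZVP//B3LYP-D3(BJ)/def2-SVP in the gas phase that comes to 10.0 kcal/mol.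

Which way charge moves is the next question. The frontier orbitals in view are the HOMO of partner B at -5.5 eV at B3LYP-D3(BJ)/def2-SVP and the LUMO of partner A at -0.1 eV at B3LYP-D3(BJ)/def2-SVP. The gap from the HOMO of partner B to the LUMO of partner A at B3LYP-D3(BJ)/def2-SVP, 5.4 eV, is smaller than the gap from the HOMO of partner A to the LUMO of partner B at B3LYP-D3(BJ)/def2-SVP, 8.9 eV. Bond orders are Wiberg bond orders in the IAO basis and charges are IAO charges, at B3LYP-D3(BJ)/def2-SVP. Partner B has given up 0.24 e of charge at the transition state, and partner A has taken up 0.24 e of charge at the transition state. The oxygen of the carbonyl group shows a charge of -0.43 e on O8 at the reactant end of the path and then a charge of -0.53 e on O8 at the transition state. The nitrogen shows a charge of -0.27 e on N4 at the reactant end of the path and then a charge of -0.13 e on N4 at the transition state.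

The geometry comes next. The optimised structure has an N4-C5 distance of 1.51 Å, set against an N4-C5 distance of 1.43 Å at the product end of the path. The blind forecast of 1.90 Å for N4-C5 at the transition state was 0.39 Å too long. The bond being given up shows an N4-C1 distance of 1.41 Å at the reactant end of the path and then an N4-C1 distance of 1.81 Å at the transition state. The forecast of 1.98 Å for N4-C1 was 0.17 Å too long. The remaining new bond shows a C1-O8 distance of 1.79 Å, set against a C1-O8 distance of 1.38 Å at the product end of the path.

How far has each change gone? The calculation assigns N4-C5 with a bond order of 0.86 at the transition state, C1-O8 with a bond order of 0.50 and N4-C1 with a bond order of 0.56. The carbonyl bond appears as C5-O8 with a bond order of 1.13. Counted bond by bond, N4-C5 stands at 82% of its change in bond order, C1-O8 stands at 51% of its change in bond order, and N4-C1 stands at 49% of its change in bond order. At the transition state, N4-C5 is further along than N4-C1. The evenness of the timing is captured by a synchronicity of 0.82 at the transition state. The three forming and breaking bonds have made 61% of their change in bond order on average at the transition state. The blind forecast that the transition state would be central does not hold: the transition state is late.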